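The groups on and next to the reacting atoms can be read from the labelled reaction: `COC(=O)[c:6]1c(=O)o[cH:2][cH:5][cH:1]1.O=[N+]([O-])[CH:7]=[CH2:4]>>COC(=O)[C@:6]12C(=O)O[C@H:2]([CH:5]=[CH:1]1)[C@@H:7]([N+](=O)[O-])[CH2:4]2`. The step drawn here, read from left to right, is a Diels-Alder reaction of a 2-pyrone with an alkene. The pyrone ring has six members: a ring oxygen, a ring carbonyl carbon and the four carbons C6, C1, C5 and C2. C6 carries a methyl ester group and is bonded to the ring carbonyl carbon, which places two carbonyl groups directly on C6 and leaves it without hydrogen. C2 carries one hydrogen and is bonded to the ring oxygen. C1 and C5 each carry one hydrogen. The alkene partner is nitroethene: C7 carries one hydrogen and the nitro group, with a formal positive charge on nitrogen and a formal negative charge on one oxygen, and C4 is the methylene end. The product is a single bicyclic lactone. Two bonds form: C6-C4 joins the ester-bearing carbon to the methylene end, and C2-C7 joins the oxygen-bearing carbon to the nitro-bearing carbon. No bond breaks. C6-C1, C5-C2 and C4-C7 each drop to a single bond, and C1-C5 rises to a double bond. In the product, C6 and C2 are the bridgeheads, linked by three bridges of two atoms each: C1 with C5, C4 with C7, and the ring carbonyl carbon with the ring oxygen. C6, C2 and C7 are drawn as stereocentres, and the nitro-bearing C7 stands directly on the bridgehead C2. A reaction energy is the difference between the separate, relaxed molecules of the two sides; both levels are run on one set of geometries, from B3LYP-D3(BJ)/def2-SVP; all energies are electronic energies in the gas phase. The reaction energy of this step is -17.3 kcal/mol at B3LYP/def2-SVP, -26.9 kcal/mol at B3LYP-D3(BJ)/def2-SVP, a shift of -9.6 kcal/mol. Within the class, over 317 counted steps, the shift has a median of -10.4 kcal/mol, eight of ten from -12.2 kcal/mol to -8.8 kcal/mol; among those counted, this step lies inside that span. With a further step of this class in hand, the estimate of the reaction energy at B3LYP-D3(BJ)/def2-SVP is the value at B3LYP/def2-SVP less 10.4 kcal/mol; the margin is 1.8 kcal/mol, that span's farthest reach from its median; what the margin covers is the shift's spread among the counted steps, not the error of either level. Applied to this step, the rule turns -17.3 kcal/mol into -27.7 kcal/mol (less 10.4 kcal/mol), where B3LYP-D3(BJ)/def2-SVP gives -26.9 kcal/mol; 0.8 kcal/mol apart, inside the margin.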